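How far along its path does the saddle point of the step `CC(C)C[C:2]1=[CH:9][CH2:4][C:3](=O)[O:1][C@H:8]1C>>CC(C)C/[C:2]([CH:9]=[CH2:4])=[CH:8]/C.O=[C:3]=[O:1]` lie, and where does that place the step among its like?

The reactant `CC(C)C[C:2]1=[CH:9][CH2:4][C:3](=O)[O:1][C@H:8]1C` is a six-membered ring of five carbons and one oxygen. C2 carries an isobutyl group, attached through that group's methylene carbon, and is doubly bonded to C9, which carries a hydrogen. C8, the ring neighbour of C2 on the other side, carries a methyl group and one hydrogen, is a stereocentre as drawn, and is bonded to the ring oxygen O1. C4 is a methylene group between C9 and the carbonyl carbon C3. C3 carries the carbonyl oxygen outside the ring and is bonded to O1, so C3 and O1 belong to the ester group of the ring. C9 and C4 bear hydrogen alone.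

As drawn, from left to right, this step is a retro-hetero-Diels-Alder loss of carbon dioxide from a 3,6-dihydro-2-pyranone to a diene.

Two bonds break in this step, C4-C3 and C8-O1. Both are ring bonds, so the ring opens, and C3 leaves with O1 and the carbonyl oxygen as `O=[C:3]=[O:1]`. No bond forms between atoms that were apart in the reactant; every other change is a change of order among atoms already joined. O1-C3 rises to a double bond, and this gives the departing molecule its second carbon-oxygen double bond. C4-C9 rises to a double bond. C2-C8 rises to a double bond. C9-C2 drops to a single bond. The carbons C8, C2, C9 and C4 then make up the diene `[CH2:4]=[CH:9]/[C:2](=[CH:8]\C)CC(C)C`, with a methylene end at C4, the methyl group on C8 and the isobutyl group on C2, each group on the carbon that bore it in the ring. The stereocentre at C8 is gone in the drawn diene, where C8 is a doubly bonded carbon with one hydrogen, and C2-C8 is drawn with a defined geometry. The question comes down to the two breaking bonds, C4-C3 and C8-O1, on one path followed from the saddle point down to both ends: how far each has come at the saddle point.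

Energies are electronic, at B3LYP-D3(BJ)/def2-SVP in the gas phase, counted from the minimum at the reactant end of the path; how far a bond has come means the share made of its change in Wiberg bond order between the path's two ends. 42.3 kcal/mol up to the saddle point, +1.5 kcal/mol from end to end of the path. The saddle point has C4-C3 at 1.76 Å (bond order 0.62) and C8-O1 at 2.26 Å (bond order 0.23). There the two breaking bonds have come 55% of their way on the mean; in its class, 409 steps computed alike, the median is 53% and eight of ten lie between 50% and 56%: this step lies at the upper edge of that span, within a point of its end. Cut in two at their median reaction energy, -0.4 kcal/mol, these steps stand so: the half with the lower reaction energies has its saddle points at a median of 53%, the other half at 54%: within a point of each other: in this class the two halves do not part; this step is of the half with the higher reaction energies. Over 87 classes computed alike the classes' saddle points lie at a median of 27% in the most downhill third of the classes, by their median reaction energies (-107.9 kcal/mol to -31.5 kcal/mol), of 39% in the middle third and of 51% in the third at the uphill end (-9.5 kcal/mol to +39.7 kcal/mol); this step's class, at -0.4 kcal/mol, stands in the last third; for related steps textbooks know this direction, the more downhill the earlier the saddle point, as the Hammond postulate. In 0 of every 100 steps of this step's class the bond that stands in C4-C3's place is further along at the saddle point than the one in C8-O1's, in 100 the other way round; in 0 the two are level or no call can be made; in this step C8-O1 is the further along. A next step of this step's class has 3 points to allow for around the class's median: eight of ten or more of its steps keep within that. B3LYP-D3(BJ)/def2-SVP puts this step's barrier too low: on the same geometries ωB97M-V/def2-TZVP gives 49.5 kcal/mol.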